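Here is the step as drawn: `C[CH:7](O)CC(N)(N)[C:3](=O)[OH:2]>>C[C:7]1(O)CC(N)(N)[C:3]1=O.[OH2:2]`. The bonds that change in this step: a carbon-carbon bond forms, a hydrogen-oxygen bond forms, a carbon-hydrogen bond breaks and a carbon-oxygen bond breaks; the members of its class, steps that start from one molecule, drawn from two public data sets and recomputed here, share this pattern. For the class it counts which bonds change and which of them share an atom, nothing else in the molecule; no member has more than 10 non-hydrogen atoms.

The reactant `C[CH:7](O)CC(N)(N)[C:3](=O)[OH:2]` is an open chain of five carbons, with a carboxylic acid at one end and a methyl group at the other. C3 is the acid carbon: it carries a doubly bonded oxygen and the hydroxyl oxygen O2, which has its own hydrogen. Next to C3 stands a carbon with two amino groups and no hydrogen on it. A methylene group links that carbon to C7. C7 is an alcohol carbon, bearing a hydroxyl group, the methyl group and one hydrogen, H7. Two carbons lie between C3 and C7 along the chain. The reactant carries no formal charge, and neither product does.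

C7-H7 breaks, so C7 gives up its hydrogen. C3-O2 breaks, so the acid carbon gives up its hydroxyl oxygen. C7-C3 forms between the two carbons, and O2-H7 forms between that oxygen and the hydrogen taken from C7. At the saddle point the reacting atoms C7, H7, O2 and C3 form a ring of four atoms. O2 now bears two hydrogens and leaves as water, `O`. The product `C[C:7]1(O)CC(N)(N)[C:3]1=O` is a cyclobutanone with a new ring of four carbons: C3 is its ketone carbon, and C7 is a ring carbon bearing the hydroxyl and methyl groups.

Both barriers are electronic energies in the gas phase, counted from the minimum at the reactant end of the path, on geometries from B3LYP-D3(BJ)/def2-SVP. +2.6 kcal/mol: by so much this step's barrier moves from B3LYP-D3(BJ)/def2-SVP, 88.1 kcal/mol, to ωB97M-V/def2-TZVP, 90.7 kcal/mol. The class's own record, 37 steps computed alike: a median move of +2.1 kcal/mol, eight of ten from +0.9 kcal/mol to +3.9 kcal/mol: this step lies inside that span. For a next step of this class computed alike, add the class's median to its barrier at B3LYP-D3(BJ)/def2-SVP and allow 1.8 kcal/mol either way for the barrier at ωB97M-V/def2-TZVP: of the steps counted, eight of ten or more bear that out. With nothing added this step's barriers at B3LYP-D3(BJ)/def2-SVP and at ωB97M-V/def2-TZVP lie 2.6 kcal/mol apart; the sum with the median, 90.2 kcal/mol, is 0.5 kcal/mol off, within the allowance. This step belongs to the 37 steps counted.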